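Which bonds are moving at the saddle point of this step: the carbon-carbon bonds that must form, or the ring bonds that must break? The reaction as drawn is `FC(F)(F)[c:7]1nc[cH:2][n:6][n:3]1.Fc1ccc(C[C:9]#[CH:5])cc1>>Fc1ccc(C[c:9]2[c:7](C(F)(F)F)nc[cH:2][cH:5]2)cc1.[N:6]#[N:3]`. The step drawn here, read from left to right, is a Diels-Alder reaction of a triazine or pyridazine with an alkyne in which dinitrogen leaves in the same kinetic step. From the saddle point the path followed at this level leads down to the aromatic ring and dinitrogen and passes the bicyclic adduct's geometry without stopping at a minimum.

Start with the atoms. Here partner A is `FC(F)(F)[c:7]1nc[cH:2][n:6][n:3]1`, which bears C2, N3, N6 and C7, and partner B is `[CH:5]#[C:9]Cc1ccc(F)cc1`, which bears C5 and C9. Partner A is a six-membered ring. In that ring N3 and N6 are bonded to each other, C7 sits next to N3 and carries the trifluoromethyl group, and C2 sits next to N6 and carries a hydrogen. In partner B, C5 is the alkyne carbon with the hydrogen, and C9 carries the methylene group that leads to the fluorinated benzene ring. Two bonds must form: C7-C9 joins the two carbons with substituents, and C2-C5 joins the two carbons with hydrogens. Two must break: C7-N3 and N6-C2.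

Are the two new bonds equally long at the saddle point? In the optimised structure, C7-C9 at the transition state, 2.37 Å, is longer than C2-C5, 2.07 Å. And the ring bonds that must break? Here, C7-N3 at the transition state, 1.37 Å, and N6-C2, 1.38 Å, are about the same. For comparison, the reactant end of the path has C7-N3 measuring 1.33 Å at the reactant end of the path and N6-C2 measuring 1.33 Å.

Lengths alone give no percentages, and another measure is needed. The charges are IAO charges and the bond orders are of Wiberg's kind, in the IAO basis, at B3LYP-D3(BJ)/def2-SVP. How far has each bond come? Among the new bonds, C7-C9 stands at 20% of its change in bond order at the transition state, and C2-C5 stands at 28% of its change in bond order. In the ring, C7-N3 stands at 13% of its change in bond order, and N6-C2 stands at 17% of its change in bond order. Over all four, on average the four forming and breaking bonds stand at 19% of their change in bond order, and the transition state is early.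

What shape does the path take? The path runs in two stages through a single transition state, with no minimum between them. As for the sequence, along the path C2-C5 changes before C7-N3, and along the path C7-C9 changes before N6-C2. And the two ring bonds? Here, along the path N6-C2 and C7-N3 change together.

Which motion carries the molecules over the saddle point? The structure has a single imaginary frequency of 472i cm-1. In that mode, C2-C5 makes up 65% of the stretching of the four forming and breaking bonds in the imaginary mode, and C7-C9 makes up 32% of the stretching of the four forming and breaking bonds in the imaginary mode.

How high is the climb? The setting, unless another is named: electronic energy, ωB97M-V/def2-TZVP//B3LYP-D3(BJ)/def2-SVP, the gas phase, with a barrier measured from the separated molecules. The calculation arrives at a 21.7 kcal/mol barrier in electronic energy above the separated molecules at ωB97M-V/def2-TZVP//B3LYP-D3(BJ)/def2-SVP in the gas phase. What does it cost to bend each partner into shape, and what comes back from their contact? At the geometry level, the 21.2 kcal/mol of electronic energy to distort partner A, the 14.0 kcal/mol of electronic energy to distort partner B and the electronic interaction energy of -19.0 kcal/mol between them add up to the barrier of 16.2 kcal/mol in electronic energy above the separated molecules at B3LYP-D3(BJ)/def2-SVP in the gas phase. Where does the step end? It ends at a reaction energy that comes to -104.3 kcal/mol in electronic energy between the separate, relaxed molecules of the two sides at ωB97M-V/def2-TZVP//B3LYP-D3(BJ)/def2-SVP in the gas phase.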